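`C=[C:2](C)[C:5](C)(C)C[C:9](=O)[NH2:4]`

Four bonds change in this step: C5-C9 forms, C2-N4 forms, C5-C2 breaks and C9-N4 breaks. In the reactant `C=[C:2](C)[C:5](C)(C)C[C:9](=O)[NH2:4]` the quaternary carbon C5 carries two methyl groups, the isopropenyl carbon C2 and a methylene group, and this methylene group leads on to the amide carbon C9, which holds the amino nitrogen N4. C5 and C9 are therefore already linked through one carbon atom, so a new bond between them closes a three-membered ring, the dimethyl-substituted cyclopropanone `C[C:5]1(C)C[C:9]1=O`. The amino group leaves C9 and ends on C2, while C2 leaves C5; the second product is the enamine `C=[C:2](C)[NH2:4]`. At the saddle point the reacting atoms C2, C5, C9 and N4 form a ring of four atoms, in which two partners are exchanged across the ring.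

The saddle point and the minima on both sides of it were optimised at B3LYP-D3(BJ)/def2-SVP; every other level enters as a single point on those structures. Two questions are open. How high is the barrier of such an exchange? And how does the number differ when the same structures are evaluated at another level?

A convention comes before any number: energies are given in electronic energy at B3LYP-D3(BJ)/def2-SVP in the gas phase, unless something else is named, and a barrier is counted from the minimum at the reactant end of the path.

The shifts are taken before the barriers, beginning with the level that shares the basis set of the optimisation. For that level the calculation finds that, in electronic energy in the gas phase, the change from B3LYP-D3(BJ)/def2-SVP to B3LYP/def2-SVP//B3LYP-D3(BJ)/def2-SVP raises the barrier, counted from the minimum at the reactant end of the path, by 1.1 kcal/mol. For the remaining level, which differs in both parts of its name, in electronic energy in the gas phase, the change from B3LYP-D3(BJ)/def2-SVP to ωB97M-V/def2-TZVP//B3LYP-D3(BJ)/def2-SVP raises the barrier, counted from the minimum at the reactant end of the path, by 6.8 kcal/mol.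

The barriers themselves come in the same order of levels: keeping the structures of the saddle point and of the minima on both sides as B3LYP-D3(BJ)/def2-SVP gave them, the barrier in electronic energy above the minimum at the reactant end of the path in the gas phase is 92.1 kcal/mol at B3LYP-D3(BJ)/def2-SVP, 93.2 kcal/mol at B3LYP/def2-SVP and 98.9 kcal/mol at ωB97M-V/def2-TZVP.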